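Which bonds have to be made and broken in `C[c:7]1[n:9][cH:10][cH:6][n:4][n:5]1.COC(=O)O[CH:11]=[CH2:8]>>COC(=O)O[C@@H:11]1[C@:7]2(C)[N:9]=[CH:10][C@@H:6]([N:4]=[N:5]2)[CH2:8]1`?

Two bonds have to be made, C7-C11 and C6-C8. The step drawn here, read from left to right, is a Diels-Alder reaction of an azine with an alkene. On the left stands `C[c:7]1[n:9][cH:10][cH:6][n:4][n:5]1`, a six-membered ring of three nitrogen atoms, N4, N5 and N9, and three carbon atoms, C6, C7 and C10. Beside it stands `[CH2:8]=[CH:11]OC(=O)OC`, methyl vinyl carbonate, whose alkene is C11-C8. C7 lies between N5 and N9 and carries the methyl group, while C6 lies between N4 and C10 and carries a hydrogen. C11 carries one hydrogen and the oxygen of the carbonate group, and C8 is the methylene end. On the right stands `COC(=O)O[C@H:11]1[CH2:8][C@H:6]2[CH:10]=[N:9][C@:7]1(C)[N:5]=[N:4]2`, one bicyclic molecule with C7 and C6 as its bridgeheads, linked by three bridges of two atoms each: N5 and N4, N9 and C10, C11 and C8. No bond breaks outright. C11-C8, C7-N5, N4-C6, C7-N9 and C10-C6 each drop to a single bond. N5-N4 and N9-C10 each rise to a double bond.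

All energies are electronic energies in the gas phase; one set of geometries, optimised at B3LYP-D3(BJ)/def2-SVP, serves both levels; a reaction energy is the difference between the separate, relaxed molecules of the two sides. This step's reaction energy reads -14.3 kcal/mol at M06-2X/def2-TZVP and -17.6 kcal/mol at ωB97M-V/def2-TZVP: a shift of -3.3 kcal/mol. For this class (586 counted steps), the same change of level shifts the reaction energy by -3.1 kcal/mol in the median, by -3.7 kcal/mol to -2.6 kcal/mol in eight of ten; this step is among those counted and lies inside that span. Given a further step of the class, take 3.1 kcal/mol off its reaction energy at M06-2X/def2-TZVP to estimate the one at ωB97M-V/def2-TZVP, with a margin of 0.6 kcal/mol (how far that span reaches from its median); that margin is on the change of level alone. On this step: -14.3 kcal/mol less 3.1 kcal/mol gives -17.4 kcal/mol; the calculation at ωB97M-V/def2-TZVP has -17.6 kcal/mol; the two values lie 0.2 kcal/mol apart, inside the margin.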